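Let us start with the two molecules as they are drawn. One partner is `C=C/[CH:2]=[N+:9](/C)[O-:8]`. Its carbon C2 carries a vinyl group and is double-bonded to N9; N9 carries a methyl group and a formal positive charge, and its neighbour O8 carries the formal negative charge. The other partner is `C[C:7]([N+](=O)[O-])=[CH2:1]`. Here C7 bears both a methyl group and a nitro group, while C1 is a plain methylene end.

What has to happen to reach `C=C[C@H:2]1[N:9](C)[O:8][CH2:1][C@@:7]1(C)[N+](=O)[O-]`? Two new bonds are needed. C2-C7 forms, and O8-C1 forms. C2-N9 drops to a single bond, and C7-C1 drops to a single bond as well. The product is a ring of five atoms, with the vinyl group on one ring carbon and the methyl and nitro groups on the next. At the transition state the reacting atoms form a ring of five atoms, and the arrangement is exo.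

That leaves you with three questions. Do the two new bonds grow side by side or one after the other? Where on the path does the transition state lie? And how high is the barrier?

Two conventions before any number. On energies: unless something else is named, an energy here is an electronic energy at B3LYP-D3(BJ)/def2-SVP in the gas phase, and a barrier is counted from the complex of the two partners. On bonding: the bond orders are of Wiberg's kind, in the IAO basis.

Now walk along the path from the reactant end. Keep your eye on the two gaps that must close, the carbon-carbon one and the oxygen-carbon one, and compare their lengths and bond orders. On the way up, at 24% of the stretch of the path in which the bonds change the electronic energy at B3LYP-D3(BJ)/def2-SVP in the gas phase is 9.3 kcal/mol above the complex of the two partners, with C2-C7 at 2.70 Å (bond order 0.09), O8-C1 at 2.08 Å (0.25).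

Which of the two bonds sets the pace, then? In the calculation, along the path C2-C7 lags behind O8-C1.

Where is the top? You find that the transition state lies at 50% of the stretch of the path in which the bonds change. How high is it? The path's own level yields a barrier in electronic energy above the complex of the two partners at B3LYP-D3(BJ)/def2-SVP in the gas phase that comes to 15.3 kcal/mol. A single-point energy on the same geometries returns a barrier in electronic energy above the complex of the two partners at ωB97M-V/def2-TZVP//B3LYP-D3(BJ)/def2-SVP in the gas phase that comes to 17.1 kcal/mol.

Now go over the top and on to the product end. Look once more at the same two distances, and ask yourself what remains to be done in the ring. Close to the end of the stretch, at 99% of the stretch of the path in which the bonds change the electronic energy at B3LYP-D3(BJ)/def2-SVP in the gas phase is 5.0 kcal/mol below the complex of the two partners, with C2-C7 at 1.71 Å (bond order 0.84), O8-C1 at 1.45 Å (0.93).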